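Which bonds have to be made and which broken in `[NH:6]=[CH2:7].[H]/N=[C:2]1\C[CH:5]1[NH:8]C>>[H]/N=[C:2](\C/[CH:5]=[N:8]/C)[CH2:7][NH2:6]`?

In this step two bonds have to be made, C7-C2 and N6-H8, and two have to be broken, C2-C5 and N8-H8. The steps of its class are taken from two public data sets and computed anew: those in which the same pattern of bonds between the same elements forms, breaks and changes in order.

Take the two molecules one at a time. One is an imine with a single carbon: C7 carries two hydrogens and is double-bonded to N6, which carries one hydrogen. The other holds a three-membered ring of C2, C5 and a methylene carbon that has no label. C2 is a member of that ring and carries, outside it, a double bond to a nitrogen that bears one hydrogen. C5, bonded to C2 in the ring, carries one hydrogen and the amino nitrogen N8, and N8 bears a methyl group and the hydrogen H8.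

Now the changes. C7-C2 is a new bond, joining the carbon end of the imine to the ring carbon C2. The N8-H8 bond breaks and the N6-H8 bond forms, which hands H8 from one nitrogen to the other. C2-C5 breaks, and the three-membered ring opens with it. C5-N8 rises to a double bond, and C7-N6 drops to a single bond. At the saddle point the reacting atoms C7, C2, C5, N8, H8 and N6 form a ring of six atoms.

The product is an open chain with no ring: C2 now bears C7, C7 and N6 make up an aminomethyl group, and C5 is an imine carbon double-bonded to N8, which keeps its methyl group.

On geometries from B3LYP-D3(BJ)/def2-SVP throughout: electronic energies in the gas phase, with barriers from the separated molecules. Between B3LYP/def2-SVP and B3LYP-D3(BJ)/def2-SVP this step's barrier moves by -6.2 kcal/mol: from 31.5 kcal/mol to 25.3 kcal/mol. Of its class 88 steps are computed alike: for them that move has a median of -7.2 kcal/mol, and eight of ten lie between -8.4 kcal/mol and -5.7 kcal/mol: this step lies inside that span. For a next step of this class computed alike: add the class's median to the barrier at B3LYP/def2-SVP and allow for 1.5 kcal/mol: in eight of ten or more of these steps the sum lay that near the barrier at B3LYP-D3(BJ)/def2-SVP. For this step the sum is 24.3 kcal/mol and the barrier at B3LYP-D3(BJ)/def2-SVP 25.3 kcal/mol: 1.0 kcal/mol apart, within the allowance; with nothing added the two barriers lie 6.2 kcal/mol apart; this step is itself among the 88 steps counted.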